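`Br[C:9]([CH:8]=[CH2:3])=[CH2:6].NC(=O)[CH:1]=[CH2:7]`

A bromine atom sits on C9, an inner carbon of the diene, and a carbamoyl group sits on C1, an alkene carbon of the dienophile, in the reaction `Br[C:9]([CH:8]=[CH2:3])=[CH2:6].NC(=O)[CH:1]=[CH2:7]>>NC(=O)[C@H:1]1[CH2:6][C:9](Br)=[CH:8][CH2:3][CH2:7]1`. As drawn, from left to right, this step is a Diels-Alder reaction. The diene `[CH2:3]=[CH:8][C:9](=[CH2:6])Br` is a chain of four carbons, C6, C9, C8 and C3, with methylene ends at C6 and C3; its double bonds lie at C9-C6 and C3-C8, joined by the single bond C8-C9. The dienophile `[CH2:7]=[CH:1]C(N)=O`, acrylamide, has its double bond at C7-C1, with a methylene end at C7. The product `NC(=O)[C@@H:1]1[CH2:7][CH2:3][CH:8]=[C:9](Br)[CH2:6]1` is one molecule, a cyclohexene with a ring of six carbons. Two new bonds join the reactants: C3-C7 forms and C6-C1 forms. C3-C8 drops to a single bond, C9-C6 drops to a single bond, C7-C1 drops to a single bond, and C8-C9 rises to a double bond. In the ring, C6 stands between the bromine-bearing C9 and the carbamoyl-bearing C1. C1 is a stereocentre, drawn in one configuration. For both reaction energies the reactant side's energy is taken off the product side's: a difference between the separate, relaxed molecules of the two sides; the geometries, the harmonic frequencies and the energies all come from one level, B3LYP-D3(BJ)/def2-SVP in the gas phase; throughout this class two molecules become one. This step has an electronic reaction energy of -48.5 kcal/mol; with zero-point energy it stands at -42.7 kcal/mol: a correction of +5.8 kcal/mol. Every vibration keeps some energy even at absolute zero, its zero-point energy; where two molecules join, part of their translation and rotation turns into new vibrations, which add to the product side's zero-point energy. Taking every class together, over 22,029 computed steps in which two molecules become one, none larger than 28 non-hydrogen atoms, the corrections centre on a median of +4.5 kcal/mol, with four in five between +3.4 kcal/mol and +5.6 kcal/mol; where no class is known, add 4.5 kcal/mol to the electronic reaction energy and keep a margin of 1.1 kcal/mol. That count is mostly of cycloadditions, though, and a whole class of any kind can lie outside its margin. Narrowed to this class (4,083 counted steps) the median correction is +5.1 kcal/mol and four in five fall between +3.6 kcal/mol and +5.6 kcal/mol; this step's own correction lies over that range. The class's rule gives a further step's reaction energy with zero-point energy as its electronic reaction energy plus 5.1 kcal/mol, give or take 1.5 kcal/mol (how far that range reaches from its median); it is the correction's spread that the margin measures: how accurate the reaction energy is at this level is another matter. Worked on this step, the rule by the count of molecules gives -44.0 kcal/mol; computed: -42.7 kcal/mol; 1.3 kcal/mol apart, outside the count's margin of 1.1 kcal/mol. With the class's median instead, -48.5 kcal/mol plus 5.1 kcal/mol makes -43.4 kcal/mol, 0.7 kcal/mol away from the computed -42.7 kcal/mol, inside the class's margin of 1.5 kcal/mol; here the class's rule comes nearer; since the class's margin is the longer side of the class's range, a step beyond the end nearer the median can still lie inside that margin.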